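`F[C:5]([CH:4]=[CH2:7])=[CH2:2].c1csc([CH:1]=[O:8])c1>>F[C:5]1=[CH:4][CH2:7][O:8][C@@H:1](c2cccs2)[CH2:2]1`

`C[C:5]([CH:4]=[CH2:7])=[CH2:2].c1csc([CH:1]=[O:8])c1>>C[C:5]1=[CH:4][CH2:7][O:8][C@H:1](c2cccs2)[CH2:2]1`

Read from left to right, both reactions drawn here are of one class: each is a hetero-Diels-Alder reaction of a diene with a heterodienophile.

The single change between the two structures is the group on C5: a fluorine atom in the fluoro member, a methyl group in the methyl member. In each member, an open-chain diene of four carbons, with its double bonds at C2-C5 and C4-C7, meets the same aldehyde. The carbonyl group of that aldehyde, with C1 doubly bonded to O8, stands on a thiophene ring, at the ring carbon next to sulfur. In both reactions, C2-C1 forms and C7-O8 forms. No bond breaks. C1-O8 drops to a single bond, C2-C5 drops to a single bond and C4-C7 drops to a single bond, while C5-C4 rises to a double bond. The varied group stands on C5, an inner carbon of the diene. C5 itself forms no new bond, but it is directly bonded to C2, which gains the new bond to C1. The other inner carbon, C4, carries hydrogen. Each product is a six-membered ring of O8, C1, C2, C5, C4 and C7, holding one oxygen and five carbons. In it, C1 bears the thiophene ring, and C5, which keeps the fluorine atom or the methyl group, is doubly bonded to C4.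

Each structure is optimised at B3LYP-D3(BJ)/def2-SVP, and the harmonic frequencies are computed on it at the same level; either member's barrier starts from the separated molecules; the level B3LYP-D3(BJ)/def2-SVP and the gas phase apply to every barrier here; two barriers that lie 1.0 kcal/mol or less apart count as too close to call; the free energies are for 298.15 K, each molecule taken as an ideal gas at 1 atm; two freely moving molecules have become one body at the saddle point, which trades translation and rotation for vibration, and the free energy counts this trade where the electronic energy does not.

The fluoro member comes to a barrier of 20.5 kcal/mol in electronic energy, the methyl member to one of 19.6 kcal/mol; the gap, 0.9 kcal/mol, is too close to call.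

In free energy the barrier is 35.5 kcal/mol for the fluoro member and 34.3 kcal/mol for the methyl member; the gap is 1.2 kcal/mol, and the lower barrier is the methyl member's.

From electronic energy to free energy the fluoro member's barrier moves by +15.0 kcal/mol and the methyl member's by +14.7 kcal/mol: the gap (the methyl member's barrier less the fluoro member's) goes from -0.9 kcal/mol to -1.2 kcal/mol and so moves by 0.3 kcal/mol.

With 509 pairs of 516 reactions of this class counted, the median size of a barrier's move is 15.2 kcal/mol, that of a gap's move 0.4 kcal/mol; 0.7 kcal/mol or less is the move of eight gaps in ten; the order that is called in electronic energy, in 357 pairs, stands in free energy in 325, is turned round in none and is too close to call in 32; this pair is among those counted.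

Turning to a further pair of the class, the estimate of the gap in free energy is the gap in electronic energy, to within 0.7 kcal/mol in eight cases of ten; the barriers themselves move at least twice as far: 15.2 kcal/mol in the median against 0.4 kcal/mol; these numbers leave aside how near the harmonic treatment comes to the truth.

With 0.3 kcal/mol, the move of this pair's gap lies within the allowance of 0.7 kcal/mol; the order of the two is too close to call in electronic energy and called in free energy, with the methyl member the lower.

How often such an estimate holds was counted on some computed cases of the class; for further cases it may hold less often.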